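In `C[C@H](c1ccccc1Cl)[CH:3]=[O+:7][BH-:6](C)C>>C[C@H](c1ccccc1Cl)[CH2:3][O:7][B:6](C)C`, H6-C3 forms and B6-H6 breaks, as hydrogen H6 passes from boron B6 to carbon C3. The reactant is a single neutral molecule with two formal charges, a positive one on oxygen O7 and a negative one on boron B6. O7 stands between the two reacting centres, doubly bonded to C3 and singly bonded to B6. Besides H6, boron B6 carries two methyl groups. C3 is the carbon of an aldehyde group: it bears one hydrogen of its own, and its remaining bond goes to a saturated stereogenic carbon. That neighbouring carbon carries a hydrogen, a methyl group and a benzene ring, and the ring has a chlorine atom on the position adjacent to the point of attachment. B6 and C3 are not bonded to each other; O7 links them, so H6 moves between two atoms that both stand on O7. In the product, C3-O7 drops to a single bond, and C3 bears two hydrogens, the former H6 being one of them. O7 and B6 carry no formal charge there, and B6 has three bonds.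

We have computed 31 reactions of this reaction's class ourselves and counted them into a card (a summary in numbers, counted over reactions of one class); as drawn, each of them is a hydride shift from boron to carbon in the Lewis adduct of a borane and a carbonyl compound; they all start from the adduct of an aldehyde whose formyl group stands on an aromatic ring, a propanal or 2-methylpropanal with an aromatic ring at position 2, or a ketone with an aromatic ring and a saturated carbon on its carbonyl carbon, and borane or dimethylborane, and have their barrier counted from that adduct, not from the free reactants; their size: 13 to 18 non-hydrogen atoms in all. A barrier counts from the minimum at the reactant end of the path; all energies are electronic, at ωB97M-V/def2-TZVP//B3LYP-D3(BJ)/def2-SVP in the gas phase. The barriers on the card centre on a median of 13.2 kcal/mol and, for eight of ten, stay between 10.1 kcal/mol and 13.5 kcal/mol. Tried on its own members, each left out in turn, the median of the others misses the calculated barrier by 1.3 kcal/mol on the mean; 71% of these estimates lie within two kcal/mol. The card's estimate for this reaction, made without it, comes to 13.2 kcal/mol. The calculation on this reaction itself puts the barrier at 8.3 kcal/mol. That lies under the lower end of the span of the card's middle eight tenths. Estimate and calculation lie 4.9 kcal/mol apart, the estimate too high; on the mean the card errs by 1.3 kcal/mol, so this miss is the larger. At the saddle point, for H6-C3 eight of ten of the card's reactions have 1.93 Å to 2.16 Å, the card estimates 2.07 Å, and the calculation gives 1.89 Å; for B6-H6 eight of ten of the card's reactions have 1.24 Å to 1.26 Å, the card estimates 1.24 Å, and the calculation gives 1.26 Å.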